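Student: When the norbornene adds to the substrate, how large is the barrier, and how long are the two new carbon-carbon bonds at the saddle point?

Tutor: Begin with the drawn structures: `C(CCNC(c1ccc(cc1)-[c:8]1[n:1][n:11][c:4](C)[n:5][n:6]1)=O)Nc1nc(nc(N)n1)N.C1[C@H]2CC[C@@H]1[CH:2]=[CH:10]2>>C(CCNC(=O)c1ccc(cc1)[C@@:8]12[N:1]=[N:11][C@:4](C)([N:5]=[N:6]2)[C@@H:2]2[C@@H]3C[C@@H](CC3)[C@H:10]12)Nc1nc(nc(N)n1)N`. The substrate has a six-membered ring of two carbons and four nitrogens. C4 bears the methyl group, and C8 bears the aryl ring with its amide chain. In the norbornene, C10 and C2 are joined by the double bond. Reading across the arrow, two bonds form, C8-C10 and C4-C2. C10-C2 becomes single, while N11-N1 and N6-N5 each rise to a double bond. This is a cycloaddition of an alkene to a tetrazine, as far as the bicycle that still holds nitrogen.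

Let us reason forward as somebody would who has only these drawings. The forecaster had the structures, the bonds that change, the method and what was asked, and no number. The forecaster reasoned that the four nitrogens would lower the acceptor orbital of the tetrazine. It thought the aryl group on C8 would lower that orbital slightly further. It thought the methyl group on C4 would raise it slightly. The forecaster judged the substrate moderately reactive, neither highly activated nor deactivated. The forecaster reasoned that the double bond of the norbornene would be somewhat pyramidalized and would need little distortion. It expected dispersion attraction between the two molecules to offset much of the distortion cost. The forecaster assumed that an electronic energy would carry no thermal or entropic penalty, and it settled on its barrier from these points.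

For the geometry, the forecaster reasoned that the near symmetry of the alkene would keep the two forming bonds close in length. It argued that the aryl group would give C8 conjugation that would be lost on becoming tetrahedral. It also thought the aryl group larger than the methyl group, although its flat shape would limit that effect. It concluded that C4-C2 should be slightly shorter than C8-C10.

Now to the calculation.

A neural network potential named OrbMol v2 supplied energies and structures. The potential approximates ωB97M-V with def2-TZVPD. Geometries and energies both include a correction from a small network taught on like steps at the potential's target DFT level.

The measure is gas-phase electronic energy, from the isolated molecules.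

The climb to the transition state comes out as an activation barrier of 8.0 kcal/mol. The blind guess of 9.0 kcal/mol for the barrier ended up 1.0 kcal/mol too high. A single initial conformer underlies the barrier.

The step as a whole comes with an energy change of -29.4 kcal/mol between the separated, relaxed molecules of both sides.

Next, look inside the transition state, and fix the terms with care: GFN2-xTB provided the Wiberg bond orders and the charges. Around C8, the ring shows an N1-C8 bond order of 1.22 in the transition structure and a C8-N6 bond order of 1.26. Around C4, the calculation shows a C4-N11 bond order of 1.21 and a C4-N5 bond order of 1.25. The two nitrogen-nitrogen bonds of the ring come to an N11-N1 bond order of 1.56 and an N6-N5 bond order of 1.51. In the norbornene part, the alkene bond stands at a C10-C2 bond order of 1.52. The two forming bonds carry a C8-C10 bond order of 0.26 and a C4-C2 bond order of 0.31.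

For scale, the finished bonds have C8-C10 at 1.56 Å at the path's product end and a C4-C2 distance of 1.55 Å at the path's product end.

That leaves the two lengths you asked about. The optimised transition state has C8-C10 measuring 2.21 Å. The forecast of 2.26 Å for C8-C10 came out 0.05 Å too long. On the methyl-bearing side, the same structure has C4-C2 of length 2.13 Å at the transition state. The forecast of 2.23 Å for C4-C2 ended up 0.10 Å too long.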